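`CS(=O)(=O)[C:6]([CH:1]=[CH2:4])=[CH2:3].O=C[CH:2]=[CH2:9]`

Both dienes carry their one variable group on C6: methylsulfonyl in `[CH2:4]=[CH:1][C:6](=[CH2:3])S(C)(=O)=O` and chloro in `[CH2:4]=[CH:1][C:6](=[CH2:3])Cl`. C6 forms no new bond of its own. It stands between C1 and C3, and C3 is a carbon that forms a new bond. The partner in both members is acrolein, `[CH2:9]=[CH:2]C=O`, with its aldehyde group on C2 and its methylene end at C9.

The step for the methylsulfonyl member is `CS(=O)(=O)[C:6]([CH:1]=[CH2:4])=[CH2:3].O=C[CH:2]=[CH2:9]>>CS(=O)(=O)[C:6]1=[CH:1][CH2:4][CH2:9][C@@H:2](C=O)[CH2:3]1`, and the chloro member differs from it at that one group. C4-C9 and C3-C2 form, C1-C6 rises to a double bond, C1-C4, C3-C6 and C2-C9 drop to single bonds, and a ring closes.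

What should the group on C6 do to the barrier? The forecaster reasoned that acrolein would pair best with a diene that was not depleted. It thought the chlorine would give density back into the diene and keep it a well-matched partner. It reasoned that the methylsulfonyl group would pull density out of the diene and leave C3 a poor match for C2, mistaking C2 for the depleted end of the alkene, which in acrolein is C9. The forecaster concluded that this deactivation should decide the matter and that the chloro member would have the lower barrier. It also guessed a size for the gap between the two.

Energies are given in electronic energy at ωB97M-V/def2-TZVP//B3LYP-D3(BJ)/def2-SVP in the gas phase, unless something else is named, and a barrier is counted from the separated molecules. The ordering of the two members: the blind forecast that the chloro member would have the lower barrier does not hold: the barrier in electronic energy above the separated molecules at ωB97M-V/def2-TZVP//B3LYP-D3(BJ)/def2-SVP in the gas phase for the chloro member, 17.4 kcal/mol, is higher than that for the methylsulfonyl member, 13.8 kcal/mol. The blind forecast of 2.0 kcal/mol for the gap by which the chloro member would lie below the other, both barriers taken in electronic energy above the separated molecules at ωB97M-V/def2-TZVP//B3LYP-D3(BJ)/def2-SVP in the gas phase, came out 5.6 kcal/mol too large. In the calculation, the barrier in electronic energy above the separated molecules at ωB97M-V/def2-TZVP//B3LYP-D3(BJ)/def2-SVP in the gas phase of the chloro member lies 3.6 kcal/mol above that of the methylsulfonyl member.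

What do the two transition states look like? In each member the reacting atoms form a ring of six atoms, endo, with the aldehyde's carbonyl group s-cis to the reacting C2-C9 double bond. The bond orders are of Wiberg's kind, in the IAO basis and the charges are IAO charges, at B3LYP-D3(BJ)/def2-SVP. The new bond beside the changed group is C3-C2, and the other new bond is C4-C9. C3-C2 at the transition state of the methylsulfonyl member, 2.53 Å, is longer than C4-C9, 2.11 Å, and C4-C9 is further along than C3-C2 at the transition state of the methylsulfonyl member. C4-C9 at the transition state of the chloro member, 2.08 Å, is shorter than C3-C2, 2.52 Å, and C4-C9 is further along than C3-C2 at the transition state of the chloro member. Set side by side, the two members are about the same in the C4-C9 distance, the C3-C2 distance, the charge on C4, the charge on C9 and the charge on C2, all at the transition state. The transition state is early in both members.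

What sits on the atom beside the group? C3 is bonded to C6, and the charge on C3 at the transition state of the methylsulfonyl member, -0.24 e, is more positive than that at the transition state of the chloro member, -0.28 e.

Where does the step end? The reaction energy in electronic energy between the separate, relaxed molecules of the two sides at ωB97M-V/def2-TZVP//B3LYP-D3(BJ)/def2-SVP in the gas phase for the methylsulfonyl member, -50.5 kcal/mol, is lower than that for the chloro member, -46.6 kcal/mol.

A last look at the barriers: the barrier in electronic energy above the separated molecules at B3LYP-D3(BJ)/def2-SVP in the gas phase for the chloro member, 10.5 kcal/mol, is higher than that for the methylsulfonyl member, 6.3 kcal/mol.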